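`C=C[N:8]=[N+:5]=[N-:7].CCO[C:9](C)=[CH2:4]>>C=C[N:8]1[N:5]=[N:7][C@@:9](C)(OCC)[CH2:4]1`

`C=C[N:8]=[N+:5]=[N-:7].CC(=O)[C:9](C)=[CH2:4]>>C=C[N:8]1[N:5]=[N:7][C@@:9](C)(C(C)=O)[CH2:4]1`

The two reactions shown share their class: either one, taken from left to right as drawn, is a 1,3-dipolar cycloaddition of an azide to an alkene.

The ethoxy member and the acetyl member hold the same azide on the left-hand side: a chain of N8, N5 and N7 with a vinyl group on N8, a formal positive charge on N5 and a formal negative charge on N7. Its partner in each case is an alkene with a double bond between C4 and C9. C4 is a methylene end, and C9 bears a methyl group and the group that varies. The right-hand side of each reaction is a single molecule with a ring of five atoms, N8, N5, N7, C9 and C4, and it carries no formal charges. Two bonds are new there: N8-C4 and N7-C9 form. C4-C9 drops to a single bond, and N8-N5 drops to a single bond. The one changed group is the group on C9. The ethoxy member has an ethoxy group, joined to C9 through its oxygen; the acetyl member has an acetyl group, joined to C9 through its carbonyl carbon. On both sides of each reaction this group sits directly on C9, an atom whose bonds change: on an alkene carbon on the left-hand side, and on the ring carbon bonded to N7 on the right-hand side.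

The same structures, those optimised in the gas phase, are used in both media; lower means more negative or less positive, and a lower member is named only where the two differ by more than 1.0 kcal/mol; neither the kind of energy nor the level changes: each number is an electronic reaction energy at B3LYP-D3(BJ)/def2-SVP; either member's reaction energy is a difference between the separate, relaxed molecules of the two sides: right-hand side less left-hand side. The ethoxy member's reaction energy in the gas phase amounts to -27.5 kcal/mol, the acetyl member's to -29.8 kcal/mol; the difference comes to 2.3 kcal/mol, and the lower value belongs to the acetyl member. In a conductor-like polarizable continuum model of toluene, -28.1 kcal/mol is computed as the reaction energy of the ethoxy member, -30.1 kcal/mol as that of the acetyl member, so that the acetyl member lies 2.0 kcal/mol lower. The difference, the acetyl member's reaction energy less the ethoxy member's, is what a formal exchange would cost or give: the acetyl member's reaction forwards together with the ethoxy member's backwards. Between the gas phase and the conductor-like model of toluene the shifts in reaction energy are -0.6 kcal/mol for the ethoxy member, -0.3 kcal/mol for the acetyl member; the difference was -2.3 kcal/mol and becomes -2.0 kcal/mol: a change of 0.3 kcal/mol. For 837 counted pairs from 758 reactions of the class, 0.3 kcal/mol is the median size of a difference's change, 0.5 kcal/mol that of a reaction energy's shift; in eight pairs out of ten the change is 0.7 kcal/mol or less; 574 pairs can be ranked in the gas phase, and in the conductor-like model of toluene the ranking is unchanged in 541, reversed in none and lost, as too close, in 33; the pairs counted for the class include this pair. Looking ahead to the next pair of this class, take the difference as it stands in the gas phase and use that value in the conductor-like model of toluene: eight pairs out of ten stay within 0.7 kcal/mol; the ranking is kept in 541 of 574 ranked pairs; a difference changes by 0.3 kcal/mol in the median, a reaction energy on its own shifts by 0.5 kcal/mol: more, though not twice as much; the accuracy of the continuum model is not what these counts test. This pair's own difference changes by 0.3 kcal/mol between the two settings, within the rule's 0.7 kcal/mol; the acetyl member stays the lower member, in the gas phase and in the conductor-like model of toluene.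

How often such an estimate holds was counted on some computed cases of the class; for further cases it may hold less often.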